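Which groups stand on the reacting atoms of `C/[N:7]=[C:8](\C1CCC1)[N:9]=[N+:6]=[N-:1]`? N7 carries a methyl group and is tied by a double bond to C8. C8 carries the cyclobutyl ring, a ring of four carbons, and beside it N9, the nitrogen through which the azide chain is attached. The chain runs from N9 through N6 to N1, with a formal positive charge on N6 and a formal negative charge on N1. N1, the end of the chain, carries no group at all.

What does the product look like? In `C[n:7]1[c:8](C2CCC2)[n:9][n:6][n:1]1` the same atoms stand in a ring of five: N7, C8, N9, N6 and N1, with N1 joined back to N7. The methyl group is still on N7 and the cyclobutyl ring is still on C8, and the bonds to both groups are drawn alike on the two sides.

Which bonds have to change? N7-N1 forms, and it is the one new bond of the step; it closes the ring. No bond breaks. Both sides hold the same atoms, so one molecule turns into an isomer of itself. With the bonds of the ring written out as alternating single and double bonds, C8-N9 gains double-bond character, and N7-C8 and N9-N6 each drop to a single bond. N7 ends up bonded to three atoms: the methyl carbon, C8 and N1. The formal charges on N6 and N1 are absent from the product, which is drawn neutral.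

What does it cost to close N7-N1?

No structure was relaxed in a solvent: each number there rests on single points at the gas-phase geometries and is set against the gas phase; energies are electronic, at B3LYP-D3(BJ)/def2-SVP, the barrier counted from the minimum at the reactant end of the path; 0.5 kcal/mol or less counts as about the same. In the calculation, the ring closure has a barrier of 13.2 kcal/mol in the gas phase.

For acetonitrile, the conductor-like model lowers the barrier by 0.8 kcal/mol; SMD lowers it by 1.3 kcal/mol. For toluene, the conductor-like model lowers the barrier by 0.4 kcal/mol; SMD lowers it by 0.9 kcal/mol: the first counts as about the same as in the gas phase. Between the two solvents in the conductor-like model the barrier differs by 0.4 kcal/mol, which counts as about the same.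

By charge is meant the IAO charge. The labelled atoms are N7, the nitrogen with the methyl group, C8, the carbon with the cyclobutyl ring, and N9, N6 and N1, the three azide nitrogens; at these atoms N7-N1 forms, C8-N9 gains double-bond character, and N7-C8 and N6-N1 go down in bond order. Signs aside, the labelled atoms bear 0.25 e less charge at the transition state than at the reactant end of the path. In every 100 steps computed alike whose labelled atoms bear over 0.10 e less charge, signs aside, at the transition state, acetonitrile in the conductor-like model lowers the barrier in 31, raises it in 32 and leaves it about the same in 37: this step belongs to the 31 with the lower barrier; in SMD acetonitrile lowers this step's barrier.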